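Which bonds have to be made and broken in `[H]/N=[CH:4]/[C:1](=C)[C:3](C)=O>>C[CH:3]=O.C=[C:1]=[C:4]=N`?

In this step a carbon-hydrogen bond forms, a carbon-carbon bond breaks, a carbon-hydrogen bond breaks and a carbon-carbon single bond becomes a double bond; the steps of its class, steps that start from one molecule, taken from two public data sets and computed anew, all share this pattern of bonds between the same elements. The sorting looks at the changing bonds and at which of them share an atom, at nothing beyond in the molecule; the members hold up to 10 non-hydrogen atoms.

Take them by their labels. C3-H4 is the bond to make, and C4-H4 and C3-C1 are the two to break. C1-C4 rises to a double bond. The reactant is one open chain with a branch at C1. C1 carries a methylene end by a double bond, and single bonds join it to C3 and C4. C3 is a ketone carbon, with a methyl group and a double bond to oxygen. C4 is an imine carbon: it bears H4 and a double bond to a nitrogen that carries a hydrogen of its own. Along the bonds, the path from H4 to C3 runs through C4 and C1, and at the saddle point these reacting atoms form a ring of four atoms. The step gives two molecules. One is an aldehyde, with the former H4 on C3 where C1 stood. The other is a chain of three cumulated double bonds, in which C4 bears no hydrogen and C1 carries double bonds to both its carbon neighbours.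

The two barriers are taken from the minimum at the reactant end of the path; one level serves throughout, B3LYP-D3(BJ)/def2-SVP, for geometries and harmonic frequencies too; free energies are for an ideal gas at 1 atm, 298.15 K; in this class one molecule passes through the saddle point. A Gibbs free energy of activation adds to the electronic barrier the changes in zero-point energy, thermal enthalpy and, times minus the temperature, entropy. This step has an electronic barrier of 81.8 kcal/mol; in free energy it stands at 77.4 kcal/mol: a correction of -4.4 kcal/mol. The class is counted over 270 steps: their median correction is -3.1 kcal/mol, and four in five of them fall between -6.1 kcal/mol and -2.0 kcal/mol; the step told here lies inside that range. A margin of 3.0 kcal/mol around the electronic barrier less 3.1 kcal/mol took in at least four in five of these steps: keep it for a further step. Here: 81.8 kcal/mol less 3.1 kcal/mol leaves 78.7 kcal/mol, against 77.4 kcal/mol computed: 1.3 kcal/mol apart, inside the margin.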